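Notes to self on the ring closure of `N#CC[C:4](/[CH:1]=[CH:2]\[CH:6]=[CH2:7])=[O:9]` to `N#CC[C:4]1=[CH:1][CH:2]=[CH:6][CH2:7][O:9]1`.

Bond bookkeeping, read straight off the drawings. C7-O9 forms; it is the only new bond, and nothing breaks outright. The other five bonds of the chain change their order. C7-C6 drops to a single bond. C6-C2 rises to a double bond. C2-C1 drops to a single bond. C1-C4 rises to a double bond. C4-O9 drops to a single bond, so the carbonyl oxygen of the open chain ends up as the ring oxygen. The chain runs O9, C4, C1, C2, C6, C7, and joining its two ends gives the six-membered ring drawn in the product. The cyanomethyl group stays on C4 throughout and takes no part in the list above.

Questions to carry along the path. How many stages does the path have? Where does the transition state lie, and how high is it? How long is the gap between C7 and O9 on the way up, and what is left to do near the product end?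

Conventions, so that I do not mix things up later: by bond order is meant the Wiberg bond order in the IAO basis, and what follows is electronic energy at B3LYP-D3(BJ)/def2-SVP in the gas phase wherever nothing else is named, with each barrier counted from the minimum at the reactant end of the path.

On the number of stages, the path has a single stage.

Now walk it from the reactant end. The thing to watch on the climb is the distance between the terminal methylene carbon and the carbonyl oxygen, along with whatever bond order has appeared between them. In the calculation, 24% into the stretch of the path in which the bonds change, the electronic energy at B3LYP-D3(BJ)/def2-SVP in the gas phase stands at 15.3 kcal/mol above the minimum at the reactant end of the path; C7-O9 is 2.13 Å long (bond order 0.21).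

Next question: where is the top? According to the computed path, the transition state lies at 43% of the stretch of the path in which the bonds change. As for its character, judged by how far the bond changes have come, the transition state is early. The new bond has its own milestone to set beside that: C7-O9 reaches half of its change at 52% of the stretch of the path in which the bonds change.

How high is the top? The path's own level yields a barrier of 17.0 kcal/mol in electronic energy above the minimum at the reactant end of the path at B3LYP-D3(BJ)/def2-SVP in the gas phase. A single-point check on the same geometries comes out as a barrier of 16.5 kcal/mol in electronic energy above the minimum at the reactant end of the path at ωB97M-V/def2-TZVP//B3LYP-D3(BJ)/def2-SVP in the gas phase.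

Last stop is the product end. What to look at there is again the ring-closing contact, this time as a bond of the ring, and the energy that remains relative to the open chain. Computed values for that point: 98% into the stretch of the path in which the bonds change, the electronic energy at B3LYP-D3(BJ)/def2-SVP in the gas phase stands at 1.4 kcal/mol above the minimum at the reactant end of the path; C7-O9 is 1.50 Å long (bond order 0.88).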